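In `C[Si](C)(C)O/[CH:2]=[CH:1]/[CH2:7][Si:9](F)(F)F>>C[Si](C)(C)O[C@@H:2]([CH:1]=[CH2:7])[Si:9](F)(F)F` the bond Si9-C7 has to break and the bond Si9-C2 has to form. The trifluorosilyl group starts on the methylene carbon C7 and ends on C2, the carbon that bears the oxygen of the trimethylsilyloxy group. C1 stays between these two carbons and keeps its hydrogen. C7-C1 rises to a double bond, and C1-C2 drops to a single bond. C2, an alkene carbon in the reactant, carries four different substituents in the product.

The step drawn here, read from left to right, is a 1,3-silyl shift of an allylsilane.

How high is the saddle point between these two structures? Does that height stay one number when the kind of energy changes? And from which point on the energy surface does the count start?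

Barriers are counted from the reactant at its lowest located minimum; unless something else is named they are given in electronic energy, in the gas phase, at ωB97M-V/def2-TZVP//B3LYP-D3(BJ)/def2-SVP. The calculation assigns the step a barrier of 50.4 kcal/mol at ωB97M-V/def2-TZVP//B3LYP-D3(BJ)/def2-SVP in the gas phase, in electronic energy, above the reactant at its lowest located minimum.

The bare electronic energy is the start of a ladder of further kinds of energy. Zero-point energy is the vibrational energy that a molecule retains even in its lowest vibrational state. With this term the step has a barrier of 49.4 kcal/mol at ωB97M-V/def2-TZVP//B3LYP-D3(BJ)/def2-SVP in the gas phase, in electronic energy with zero-point energy, above the reactant at its lowest located minimum. The next kind is enthalpy, where the step shows a barrier of 48.8 kcal/mol at ωB97M-V/def2-TZVP//B3LYP-D3(BJ)/def2-SVP in the gas phase, in enthalpy, above the reactant at its lowest located minimum. Free energy in the harmonic treatment comes next, with a barrier of 51.6 kcal/mol at ωB97M-V/def2-TZVP//B3LYP-D3(BJ)/def2-SVP in the gas phase, in free energy (harmonic, 1 atm), above the reactant at its lowest located minimum. The other standard state gives a barrier of 51.6 kcal/mol at ωB97M-V/def2-TZVP//B3LYP-D3(BJ)/def2-SVP in the gas phase, in free energy (harmonic, 1 M), above the reactant at its lowest located minimum. The treatment of the low modes brings a barrier of 50.6 kcal/mol at ωB97M-V/def2-TZVP//B3LYP-D3(BJ)/def2-SVP in the gas phase, in free energy (low modes after Grimme, 1 atm), above the reactant at its lowest located minimum. On the other standard state the step has a barrier of 50.6 kcal/mol at ωB97M-V/def2-TZVP//B3LYP-D3(BJ)/def2-SVP in the gas phase, in free energy (low modes after Grimme, 1 M), above the reactant at its lowest located minimum.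

The functional and basis set of the geometries offer a separate comparison of these kinds of energy. The barrier, counted from the reactant at its lowest located minimum, falls by 1.6 kcal/mol when enthalpy takes the place of electronic energy at B3LYP-D3(BJ)/def2-SVP in the gas phase. The barrier, counted from the reactant at its lowest located minimum, rises by 1.2 kcal/mol when free energy (harmonic, 1 atm) takes the place of electronic energy at B3LYP-D3(BJ)/def2-SVP in the gas phase. The barrier, counted from the reactant at its lowest located minimum, moves by 0.2 kcal/mol, which counts as about the same, when free energy (low modes after Grimme, 1 atm) takes the place of electronic energy at B3LYP-D3(BJ)/def2-SVP in the gas phase.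

The starting point of the count is the remaining open question. The path itself begins at a minimum of its own, and from that minimum the step has a barrier of 50.2 kcal/mol at ωB97M-V/def2-TZVP//B3LYP-D3(BJ)/def2-SVP in the gas phase, in electronic energy, above the minimum at the reactant end of the path.

Where does the step lead? The step has a reaction energy of 10.1 kcal/mol at B3LYP-D3(BJ)/def2-SVP in the gas phase, in electronic energy, between the minima at the two ends of the path. The calculation gives a reaction energy of 10.6 kcal/mol at ωB97M-V/def2-TZVP//B3LYP-D3(BJ)/def2-SVP in the gas phase, in electronic energy, between the minima at the two ends of the path.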